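The groups at the reacting atoms can be read off the drawn reaction, `[CH:6]#[N+:8][CH2-:7].COC(C[C:1]#[CH:3])OC>>COC(C[C:1]1=[CH:3][CH2:7][N:8]=[CH:6]1)OC`. The step drawn here, read from left to right, is a 1,3-dipolar cycloaddition of a nitrile ylide to an alkyne. In the ylide `[CH:6]#[N+:8][CH2-:7]`, C6 carries one hydrogen and is triply bonded to the positively charged N8; N8 is also bonded to C7, a methylene end with the formal negative charge. In the alkyne `COC(C[C:1]#[CH:3])OC`, C3 is the terminal carbon with one hydrogen, and C1 carries a methylene group, whose neighbouring carbon bears two methoxy groups and one hydrogen. The product `COC(C[C:1]1=[CH:3][CH2:7][N:8]=[CH:6]1)OC` has no formal charges and holds a five-membered ring. Two bonds are new on the product side: C6-C1 joins the hydrogen-bearing end of the ylide to the substituted alkyne carbon, and C7-C3 joins the methylene end of the ylide to the terminal alkyne carbon. As drawn, no bond between two atoms is gone. C1-C3, a triple bond in the alkyne, is a double bond in the product. In the ring, N8 and C6 share a double bond, where the ylide has a triple bond between them, and C7 is a methylene carbon next to N8.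

One set of geometries, optimised at B3LYP-D3(BJ)/def2-SVP, serves both levels; each reaction energy is taken between the separate, relaxed molecules of the two sides; the energies are electronic, in the gas phase. From B3LYP-D3(BJ)/def2-SVP to B3LYP-D3(BJ)/def2-TZVP this step's reaction energy goes from -93.2 kcal/mol to -87.2 kcal/mol: a shift of +6.0 kcal/mol. Over 296 counted steps of this class, the shift has its median at +5.6 kcal/mol; +5.1 kcal/mol to +6.4 kcal/mol holds eight of ten; this step, one of those counted, lies inside that span. As to a further step of the class, add 5.6 kcal/mol to the value at B3LYP-D3(BJ)/def2-SVP, and the result estimates its reaction energy at B3LYP-D3(BJ)/def2-TZVP, allowing 0.8 kcal/mol (how far the span above reaches from its median); the margin tells how well the one level can stand in for the other in this class, not how accurate either is. This step by the rule: -93.2 kcal/mol plus 5.6 kcal/mol comes to -87.6 kcal/mol; at B3LYP-D3(BJ)/def2-TZVP the calculation gives -87.2 kcal/mol, 0.4 kcal/mol away, inside the margin.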